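Fluoro member: `O=[C:9]=[CH:2]F.COC[CH:5]=[O:7]>>COC[C@H:5]1[C@@H:2](F)[C:9](=O)[O:7]1`

Bromo member: `O=[C:9]=[CH:2]Br.COC[CH:5]=[O:7]>>COC[C@H:5]1[C@@H:2](Br)[C:9](=O)[O:7]1`

Each of the two reactions drawn here, read from left to right, is a [2+2] cycloaddition of a ketene with a carbonyl compound to a beta-lactone.

Same in the fluoro member and the bromo member: the aldehyde, methoxyacetaldehyde, with carbonyl carbon C5, carbonyl oxygen O7 and a methoxy group on the methylene next to C5. Same skeleton on the other side too: a ketene whose central carbon C9 is double-bonded to its own oxygen and to C2, and C2 carries one hydrogen. Bond changes, noted once for both: C2-C5 forms and C9-O7 forms, so two new bonds join the partners. C2-C9 drops to a single bond, and C5-O7 drops to a single bond. What differs is one group, the halogen on C2: fluorine in the fluoro member, bromine in the bromo member. Note for later: it sits directly on an atom that gains a bond. Products: a four-membered ring of C2, C5, O7 and C9, with the carbonyl oxygen still on C9 and the methoxymethyl chain on C5.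

The zero of both barriers is the separated molecules; two barriers that lie 1.0 kcal/mol or less apart count as too close to call; no structure is optimised anew for either level: the geometries are those of B3LYP-D3(BJ)/def2-SVP; the numbers compared are electronic energies in the gas phase.

At B3LYP-D3(BJ)/def2-SVP the barrier is 7.8 kcal/mol for the fluoro member and 14.2 kcal/mol for the bromo member: the two lie 6.4 kcal/mol apart, and the fluoro member has the lower barrier.

For the fluoro member the barrier at B3LYP-D3(BJ)/def2-TZVP is 10.6 kcal/mol, for the bromo member it is 17.0 kcal/mol; the fluoro member's is the lower by 6.4 kcal/mol.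

The barriers move by +2.8 kcal/mol for the fluoro member and by +2.8 kcal/mol for the bromo member between B3LYP-D3(BJ)/def2-SVP and B3LYP-D3(BJ)/def2-TZVP; the gap, the bromo member's barrier less the fluoro member's, stays at +6.4 kcal/mol: no move, to the tenth.

Over 461 counted pairs, made of 357 reactions of this class, barriers move by 2.8 kcal/mol in the median, gaps by 0.4 kcal/mol, each taken without its sign; in eight of ten pairs the gap moves by 0.8 kcal/mol at most; the order that is called at B3LYP-D3(BJ)/def2-SVP, in 338 pairs, stands at B3LYP-D3(BJ)/def2-TZVP in 323, is turned round in none and is too close to call in 15; the count holds this pair too.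

Should a further pair of this class come up, carry the gap over from B3LYP-D3(BJ)/def2-SVP to B3LYP-D3(BJ)/def2-TZVP unchanged and allow 0.8 kcal/mol, which covers eight cases of ten; a barrier by itself moves by 2.8 kcal/mol in the median, at least twice as far as a gap (0.4 kcal/mol); these numbers leave aside how near either level comes to the truth.

With 0.0 kcal/mol, the move of this pair's gap lies within the 0.8 kcal/mol that eight of ten keep; the pair's order holds: the fluoro member has the lower barrier at B3LYP-D3(BJ)/def2-SVP and at B3LYP-D3(BJ)/def2-TZVP.

How often such an estimate holds was counted on some computed cases of the class; for further cases it may hold less often.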